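In `C[C:5](C)=[N:9][NH:3][C:6](=O)O>>C[C:5](C)=[N+:9]([C:6](=O)O)[NH-:3]`, the bond to be made is C6-N9 and the bond to be broken is N3-C6. Sorted by what happens to the bonds, this step stands with steps that start from one molecule, from two public data sets, recomputed at one level, in which likewise a carbon-nitrogen bond forms and a carbon-nitrogen bond breaks. For the class it counts which bonds change and which of them share an atom, nothing else in the molecule; no member has more than 9 non-hydrogen atoms. The reactant is the hydrazone of acetone with a carboxyl group on its terminal nitrogen. Its labelled atoms form an unbranched chain that reads C5, N9, N3, C6. C5 bears two methyl groups, carries no hydrogen and is doubly bonded to N9. N9 has N3 as its one further neighbour and carries no formal charge. N3 bears one hydrogen and is singly bonded to both N9 and C6. C6 is the carbon of the carboxyl group, with one doubly bonded oxygen and one hydroxyl group. The bond to be broken belongs to the carbamic acid unit that N3 and C6 make up with those two oxygens, and the bond to be made ends at the imine nitrogen, N9. C6 is the atom shared by the two changing bonds, and its two nitrogen partners are directly bonded to each other. The product is an azomethine imine in which C6-N9 is the new bond: N9 now bears C5, N3 and the carboxyl group and carries a formal positive charge, and N3, with one hydrogen as its remaining substituent, carries a formal negative charge. The two barriers told here count from the minimum at the reactant end of the path; in this class one molecule passes through the saddle point; all at B3LYP-D3(BJ)/def2-SVP, geometries and harmonic frequencies too, as an ideal gas at 298.15 K and 1 atm. From electronic to Gibbs free energy a barrier adds three changes: zero-point energy, thermal enthalpy, and entropy times minus the temperature. In free energy the barrier of this step reads 58.7 kcal/mol, in electronic energy 62.6 kcal/mol: they differ by the correction, -3.9 kcal/mol. A lone molecule gives up neither its translation nor much of its rotation on the way up, so the entropy term stays small: -1.6 kcal/mol. 49 of this class's steps give a median correction of -1.8 kcal/mol; their middle four fifths span -3.2 kcal/mol to -1.0 kcal/mol; the step told here lies under that range. For a further step of the class: its electronic barrier less 1.8 kcal/mol, margin 1.4 kcal/mol: enough in at least four of five counted steps. What the median correction gives here, 60.8 kcal/mol, misses the computed 58.7 kcal/mol by 2.1 kcal/mol: outside the margin.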